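How far does the barrier of `C=[C:8]([O:6]O)[O:1][C:9](C)=O>>C[C:9](=O)[O:6]O.C=[C:8]=[O:1]` depend on the calculation behind it, and which bonds have to be made and broken in that step?

Start with the bonds: C9-O6 has to form, C9-O1 and C8-O6 have to break, and C8-O1 rises to a double bond. Steps of two public data sets, computed anew, with the same pattern of forming, breaking and order-changing bonds between the same elements make up its class.

Now the molecules. The reactant `C=[C:8]([O:6]O)[O:1][C:9](C)=O` is a single open-chain molecule with a carbon-carbon double bond between a methylene end and C8. C8 carries no hydrogen; it bears two oxygens, each by a single bond. One of them, O6, belongs to a hydroperoxy group: O6 is bonded to C8 and to a second oxygen, and that second oxygen bears the hydrogen. The other, O1, is the ester oxygen of an acetate group, and it links C8 to C9. C9 is the carbonyl carbon of that acetate, with a doubly bonded oxygen and a methyl group on it. The methyl group, the carbonyl oxygen, the methylene end and the oxygen-oxygen bond stand outside the list of bonds that change. The four labelled atoms lie on one chain in the reactant, O6, C8, O1, C9 in that order, and C9-O6 joins the two ends of that chain. At the saddle point these reacting atoms form a ring of four atoms.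

One molecule goes in and two come out. One product, `C[C:9](=O)[O:6]O`, is peracetic acid, in which C9 now bears O6. The other, `C=[C:8]=[O:1]`, is ketene, in which C8 now bears O1 as a doubly bonded oxygen.

Geometries from B3LYP-D3(BJ)/def2-SVP; on them electronic energies in the gas phase, barriers from the minimum at the reactant end of the path. This step's barrier is 44.6 kcal/mol at M06-2X/def2-TZVP and 41.3 kcal/mol at ωB97M-V/def2-TZVP: it moves by -3.3 kcal/mol. In its class, 112 steps computed alike, the same change comes to -3.6 kcal/mol in the median and to between -5.0 kcal/mol and -2.8 kcal/mol in eight of ten: this step lies inside that span. Add the class's median to a barrier at M06-2X/def2-TZVP: in eight of ten or more of these steps the sum lay within 1.4 kcal/mol of the barrier at ωB97M-V/def2-TZVP; on a next step of the class allow for as much. For this step too the sum came within the allowance: 41.0 kcal/mol, 0.3 kcal/mol from its barrier at ωB97M-V/def2-TZVP; taken as it is, the barrier at M06-2X/def2-TZVP misses that at ωB97M-V/def2-TZVP by 3.3 kcal/mol; this step is itself among the 112 steps counted.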